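`FC(F)(F)[C:2]1=[CH:8][CH2:5]C[CH2:3]1>>FC(F)(F)[C:2]1=[CH:3]C[CH:5]=[CH:8]1.[H][H]`

`CC(C)(C)[C:2]1=[CH:8][CH2:5]C[CH2:3]1>>CC(C)(C)[C:2]1=[CH:3]C[CH:5]=[CH:8]1.[H][H]`

The two reactions drawn here belong to one class: read from left to right, each is a loss of dihydrogen from a five-membered ring (a 1,4-elimination across the ring).

The single change between the two structures is the group on C2: a trifluoromethyl group in the trifluoromethyl member, a tert-butyl group in the tert-butyl member. Each reactant is a cyclopentene, a five-membered carbon ring with one ring double bond. That double bond joins C2 and C8, and the ring runs on from C8 through C5 and an unlabelled methylene carbon to C3, which closes back onto C2. C3 carries H3 and C5 carries H5. In both members the C3-H3 and H5-C5 bonds break and the H5-H3 bond forms. C2-C3 rises to a double bond, C5-C8 rises to a double bond, and C8-C2 drops to a single bond. The group on C2 stands next to C3, which loses H3, and two bonds from C5, which loses H5. C2 itself holds no bond to either departing hydrogen. The products are dihydrogen and a cyclopentadiene that keeps the group on C2 and the unlabelled methylene carbon between C3 and C5.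

The two barriers have the same kind of zero: the reactant at its lowest located minimum; each structure is the one optimised at B3LYP-D3(BJ)/def2-SVP, whatever the level of its energy; all barriers here are electronic energies in the gas phase; which barrier is the lower is said only for gaps over 1.0 kcal/mol. At B3LYP-D3(BJ)/def2-SVP, the trifluoromethyl member has a barrier of 62.2 kcal/mol and the tert-butyl member one of 61.0 kcal/mol: the two lie 1.2 kcal/mol apart, and the tert-butyl member has the lower barrier. The trifluoromethyl member's barrier stands at 65.7 kcal/mol and the tert-butyl member's at 64.7 kcal/mol at ωB97M-V/def2-TZVP: the two lie 1.0 kcal/mol apart, too close to call. Going from B3LYP-D3(BJ)/def2-SVP to ωB97M-V/def2-TZVP, the barrier of the trifluoromethyl member moves by +3.5 kcal/mol, that of the tert-butyl member by +3.7 kcal/mol; with its sign, as the tert-butyl member's barrier less the trifluoromethyl member's, the gap reads -1.2 kcal/mol and then -1.0 kcal/mol: a move of 0.2 kcal/mol. Across 213 counted pairs of 178 reactions in this class, the median size of a barrier's move is 2.7 kcal/mol, that of a gap's move 0.1 kcal/mol; 0.3 kcal/mol or less is the move of eight gaps in ten; 60 of the pairs have a gap that is called at B3LYP-D3(BJ)/def2-SVP: at ωB97M-V/def2-TZVP the order is kept in 56 of these, turned round in none and too close to call in 4; this pair is one of those counted. When a further pair of the class is taken up, the gap at B3LYP-D3(BJ)/def2-SVP carries over to ωB97M-V/def2-TZVP as it is, within 0.3 kcal/mol in eight cases of ten; a barrier by itself moves by 2.7 kcal/mol in the median, at least twice as far as a gap (0.1 kcal/mol); these numbers leave aside how near either level comes to the truth. The gap of this pair moves by 0.2 kcal/mol, which lies within the 0.3 kcal/mol that covers eight cases of ten; the pair's order, called at B3LYP-D3(BJ)/def2-SVP, comes too close to call at ωB97M-V/def2-TZVP.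

How often such an estimate holds was counted on some computed cases of the class; for further cases it may hold less often.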